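Start with what sits on the reacting atoms in `C[C:1]#[N+:7][CH2-:4].CO/[CH:6]=[CH:5]/[N+](=O)[O-]>>CO[C@H:6]1[CH2:4][N:7]=[C:1](C)[C@@H:5]1[N+](=O)[O-]`. On the left is a short chain of three atoms, C1, N7 and C4. C1 carries a methyl group and is joined to N7 by a triple bond. N7 has a formal plus charge and holds C4, a methylene end with two hydrogens and a formal minus charge. So this chain has a carbon at each end: one with a methyl group on it, one with hydrogens alone.

Its partner is an alkene, with C5 and C6 joined by a double bond. C6 carries a methoxy group and one hydrogen. C5 carries a nitro group and one hydrogen. As drawn, the methoxy and nitro groups stand on opposite sides of that double bond.

What has to happen? Each end of the chain must take up one alkene carbon, and the product `CO[C@H:6]1[CH2:4][N:7]=[C:1](C)[C@@H:5]1[N+](=O)[O-]` shows which goes where. C1-C5 forms, so the carbon with the methyl group ends up next to the carbon with the nitro group. C4-C6 forms, so the methylene end ends up next to the carbon with the methoxy group. C5-C6 drops to a single bond, and the triple bond of the chain appears as a double bond in the product.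

Walk round the new ring: C1, N7, C4, C6, C5, and back to C1. That makes a five-membered ring with one nitrogen in it. No atom is lost on the way: the product holds every atom of both partners. The methyl, methoxy and nitro groups stay where they were, and C4 keeps its two hydrogens. C5 and C6 are stereocentres in the product as drawn. The formal charges of the chain are gone from the drawing, while the nitro group keeps its own.

Each number in a solvent rests on single points at the gas-phase geometries, in electronic energy at B3LYP-D3(BJ)/def2-SVP, and is set against the gas phase; the barrier is counted from the complex of the two partners; up to 0.5 kcal/mol counts as about the same.

The calculation gives this step a barrier of 4.9 kcal/mol in the gas phase.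

In the conductor-like model acetonitrile lowers the barrier by 1.5 kcal/mol and toluene lowers it by 0.8 kcal/mol.

In SMD acetonitrile lowers the barrier by 0.7 kcal/mol and toluene lowers it by 0.3 kcal/mol: the second counts as about the same as in the gas phase.

The two continuum models part most for acetonitrile: SMD gives a barrier 0.8 kcal/mol higher than the conductor-like model.

The charges are IAO charges.

The labelled atoms are, as drawn, C1 with its methyl group, N7, the methylene carbon C4, C5 with its nitro group and C6 with its methoxy group; at them C1-C5 forms, C4-C6 forms and C5-C6 drops to a single bond.

At the transition state the labelled atoms bear about as much charge, signs aside, as at the reactant end of the path.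

In every 100 steps computed alike whose labelled atoms bear about as much charge, signs aside, at the transition state, acetonitrile in the conductor-like model lowers the barrier in 51, raises it in 16 and leaves it about the same in 33: this step belongs to the 51 with the lower barrier; in SMD acetonitrile lowers this step's barrier.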